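`COC(=O)C[n:4]1[n:5][n:7][c:1](C)[n:8]1`

A methyl group stands on C1, and a methylene carrying the methyl ester group stands on N4, in `COC(=O)C[n:4]1[n:5][n:7][c:1](C)[n:8]1>>COC(=O)C[N-:4][N+:8]#[C:1]C.[N:5]#[N:7]`.

As drawn, from left to right, this step is a loss of dinitrogen from a 2-substituted tetrazole to a nitrile imine.

What is the molecule on the left? It is one ring of five atoms, four nitrogens and one carbon, running N4, N5, N7, C1, N8 and closing from N8 to N4.

Which bonds are gone on the product side? C1-N7 breaks and N4-N5 breaks. These two cuts open the ring at two places and set the pair N5 and N7 apart from the rest.

What stands on the right? Two molecules stand there, where the left side has one. The pair N5 and N7 is dinitrogen, `N#N`, a molecule of two atoms. The other product, `COC(=O)C[N-:4][N+:8]#[C:1]C`, is an open chain in which C1, N8 and N4 lie in a row.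

Which bonds are new? No atom pair is joined on the right that was apart on the left. What changes is how two ring bonds are drawn: N5-N7 and C1-N8 each appear as a triple bond on the right.

Where do the formal charges stand? The ring has none. In the open chain N8 bears a plus charge and N4 a minus charge, and the two cancel across the molecule.

Geometries, harmonic frequencies and energies are all computed at B3LYP-D3(BJ)/def2-SVP in the gas phase; for both reaction energies the reactant side's energy is taken off the product side's: a difference between the separate, relaxed molecules of the two sides; the class is one in which one molecule becomes two; 298.15 K, every species an ideal gas at 1 atm. This step has an electronic reaction energy of 24.1 kcal/mol; in free energy it stands at 8.4 kcal/mol: a correction of -15.7 kcal/mol. -12.4 kcal/mol is the entropy term by itself: splitting one molecule into two trades vibration for translation and rotation; the rest of the correction, -3.3 kcal/mol, is zero-point energy and thermal enthalpy. Whatever the class, over 8,144 computed steps in which one molecule becomes two, the largest with 24 non-hydrogen atoms, -15.1 kcal/mol is the median correction, and from -17.1 kcal/mol to -13.3 kcal/mol lie four in five; for a step whose class is not counted, that gives: electronic reaction energy less 15.1 kcal/mol, margin 2.0 kcal/mol. That margin comes from the steps counted, most of which lose a small molecule, and does not hold for every class: many steps that split a molecule take off about 18 kcal/mol. In this class by itself 274 steps are counted: a median correction of -16.5 kcal/mol, with four in five from -17.2 kcal/mol to -15.7 kcal/mol; this step lies at the upper end of that range. For a further step of the class: take 16.5 kcal/mol off its electronic reaction energy to obtain the one in free energy; margin 0.8 kcal/mol (how far that range reaches from its median); neither margin says how accurate a reaction energy is at this level: each measures the spread of the correction. This step by the coarser rule: 9.0 kcal/mol, against 8.4 kcal/mol from the calculation, a gap of 0.6 kcal/mol, inside that rule's margin of 2.0 kcal/mol. The class's rule yields 24.1 kcal/mol less 16.5 kcal/mol, that is 7.6 kcal/mol, and leaves 0.8 kcal/mol to the computed 8.4 kcal/mol: inside the class's margin of 0.8 kcal/mol; here the coarser rule comes nearer.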